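Notes on this one, starting from the groups at the reacting atoms as drawn in `C[SiH2:5][CH2:9]/[CH:4]=[CH:2]/c1ccc(C#N)cc1>>C[SiH2:5][C@H:2](c1ccc(C#N)cc1)[CH:4]=[CH2:9]`. Silicon, Si5, carries a methyl group and two hydrogens, and those three stay on it from one side of the arrow to the other. Its fourth bond is the one in play. On the left that bond goes to C9, a methylene carbon with two hydrogens. C9 is joined to C4, a carbon with one hydrogen, and C4 is double-bonded to C2, which also has one hydrogen. C2 carries the aryl group: a benzene ring with a cyano group para to the ring carbon attached to C2. So the three-carbon unit C9, C4, C2 has silicon on one end and the cyano-substituted ring on the other. The molecule is neutral and open-chain apart from that benzene ring, and the drawing shows no formal charges.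

The step drawn here, read from left to right, is a 1,3-silyl shift of an allylsilane.

Between the two drawings, silicon changes ends of the three-carbon unit. Si5-C2 forms. Si5-C9 breaks. In the same step, C4-C2 drops to a single bond and C9-C4 rises to a double bond. Product and reactant are isomers, with the same atoms on both sides of the arrow. On the right, C9 is the methylene end of a vinyl group, still with its two hydrogens, and C4 is the inner carbon of that vinyl group, still with its one hydrogen. C2 now bears four different groups: the silyl group, the aryl group, the vinyl group and one hydrogen. The product is drawn with a defined configuration at C2. The aryl group stays on C2 throughout. In the reactant, the carbon-carbon double bond stands directly on the ring; in the product, C2 stands between the ring and the double bond. Silicon again sits on a carbon next to a carbon-carbon double bond, now the carbon that also holds the ring.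

At B3LYP-D3(BJ)/def2-SVP in the gas phase: electronic energies, counted from the minimum at the reactant end of the path; a bond's progress is the share made of its change in Wiberg bond order between the path's two ends. The barrier comes to 47.6 kcal/mol, the reaction energy to +6.5 kcal/mol. The saddle point has Si5-C2 at 2.37 Å (bond order 0.22) and Si5-C9 at 2.49 Å (bond order 0.18). There the two forming and breaking bonds have come 53% of their way on the mean; in its class, 181 steps computed alike, the median is 51% and eight of ten lie between 49% and 53%: this step lies at the upper edge of that span, within a point of its end. Halved at the median of their reaction energies, +4.2 kcal/mol, these steps show a median of 51% at the saddle points of the less uphill half and of 53% in the other half: in this class the bonds have come less far at the saddle points of the less uphill steps; this step is of the more uphill half. Three classes, computed alike and ordered by their median reaction energies, each with that median and, behind it, the median of how far the bonds have come at its saddle points: a hydride shift from boron to carbon in the Lewis adduct of a borane and a carbonyl compound, 238 steps: -37.7 kcal/mol, 9%; a ring closure of an N-acyl nitrile imine to a 1,3,4-oxadiazole, 101 steps: -31.7 kcal/mol, 16%; this step's class, 181 steps: +4.2 kcal/mol, 51%. Over the steps of this step's class the bond in Si5-C2's place is the further along at the saddle point in 0 of every 100, the one in Si5-C9's place in 98; in 2 the two are level or no call can be made; in this step Si5-C9 is the further along. On a next step of this step's class allow for 2 points to either side of the class's median: eight of ten or more of its steps lie within that; less far the less uphill that next step is. At the more reliable ωB97M-V/def2-TZVP the median reaction energy for the ring closure of an N-acyl nitrile imine to a 1,3,4-oxadiazole would be about -41 kcal/mol in place of -31.7 kcal/mol.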